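Take only what is drawn, and claim nothing beyond it: `[O:2]=[CH2:9].C[CH2:7][C:6](C)(N)[NH2:1]>>[H]/[N:1]=[C:6](\C)N.C[CH2:7][CH2:9][OH:2]`. C6 carries four groups: a methyl group, an amino group, the amino group of N1, and an ethyl group joined through its methylene carbon C7. The other molecule is a carbonyl group, C9 and O2, with only hydrogens on C9. The drawn products demand these changes: C7-C6 breaks and C9-C7 forms, H1-N1 breaks and O2-H1 forms, C6-N1 rises to a double bond and C9-O2 drops to a single bond. At the saddle point the reacting atoms form a ring of six atoms. That saddle point and the minima on both sides were optimised at B3LYP-D3(BJ)/def2-SVP, and every other level here is a single point on those structures.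

What has to be known? How high is the barrier, what separates the two sides, and how much of each figure belongs to the level at which it is taken? Energies are given in electronic energy at B3LYP-D3(BJ)/def2-SVP in the gas phase, unless something else is named, and a barrier is counted from the separated molecules. For the height, the calculation gives a barrier of 42.3 kcal/mol in electronic energy above the separated molecules at B3LYP-D3(BJ)/def2-SVP in the gas phase. The balance between the two sides comes to a reaction energy of -10.9 kcal/mol in electronic energy between the separate, relaxed molecules of the two sides at B3LYP-D3(BJ)/def2-SVP in the gas phase.

Now test those figures by changing the level. Next comes B3LYP/def2-SVP, on the same structures, with the dispersion term left out. This level yields a barrier of 48.1 kcal/mol in electronic energy above the separated molecules at B3LYP/def2-SVP//B3LYP-D3(BJ)/def2-SVP in the gas phase. For the two sides, it yields a reaction energy of -13.5 kcal/mol in electronic energy between the separate, relaxed molecules of the two sides at B3LYP/def2-SVP//B3LYP-D3(BJ)/def2-SVP in the gas phase. What is that term worth at the geometry's own level? At B3LYP-D3(BJ)/def2-SVP, in electronic energy, the D3(BJ) dispersion term lowers the barrier, counted from the separated molecules, by 5.8 kcal/mol.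

A harder test changes the functional and the basis set at once. Single points at ωB97M-V/def2-TZVP bring a barrier of 53.7 kcal/mol in electronic energy above the separated molecules at ωB97M-V/def2-TZVP//B3LYP-D3(BJ)/def2-SVP in the gas phase. The two sides stand at a reaction energy of -10.7 kcal/mol in electronic energy between the separate, relaxed molecules of the two sides at ωB97M-V/def2-TZVP//B3LYP-D3(BJ)/def2-SVP in the gas phase. How large is the shift in the barrier against the geometry's own level? Going from B3LYP-D3(BJ)/def2-SVP to ωB97M-V/def2-TZVP//B3LYP-D3(BJ)/def2-SVP, in electronic energy in the gas phase, raises the barrier, counted from the separated molecules, by 11.4 kcal/mol.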